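`CC(C)(C)OC[C@@:6]1(F)[N:5]=[N:4]1`

Start with the ring carbon. C6 sits in a three-membered ring with N4 and N5, and those two nitrogens are joined to each other by a double bond. The same carbon carries a fluorine and a methylene group, and that methylene is tied through an oxygen to a tert-butyl group. The step as drawn is `CC(C)(C)OC[C@@:6]1(F)[N:5]=[N:4]1>>CC(C)(C)OC[C:6]F.[N:5]#[N:4]`. On the right, C6 keeps its fluorine and its methylene group and has parted from both nitrogens: C6-N5 and C6-N4 break. N5 and N4 leave as a molecule of their own, with N5-N4 drawn as a triple bond. The step drawn here, read from left to right, is a loss of dinitrogen from a diazirine to a carbene.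

The saddle point and the minima on both sides were optimised at B3LYP-D3(BJ)/def2-SVP in gas phase, and every other level here is a single point on those geometries. How high is the saddle point for this ring opening at that level? A barrier quoted to someone planning a synthesis always belongs to some level, so what number does each of the others put on it?

For the energies, energies are given in electronic energy at B3LYP-D3(BJ)/def2-SVP in the gas phase, unless something else is named, and a barrier is counted from the reactant at its lowest located minimum. The level of the optimisation itself gives a barrier of 36.8 kcal/mol in electronic energy above the reactant at its lowest located minimum at B3LYP-D3(BJ)/def2-SVP in the gas phase. A single point on the same structures shows a barrier of 34.7 kcal/mol in electronic energy above the reactant at its lowest located minimum at B3LYP/6-31G(d)//B3LYP-D3(BJ)/def2-SVP in the gas phase. The next two single points share a functional and differ in basis set. One of them comes to a barrier of 41.5 kcal/mol in electronic energy above the reactant at its lowest located minimum at M06-2X/6-31G(d)//B3LYP-D3(BJ)/def2-SVP in the gas phase. Its partner comes to a barrier of 40.4 kcal/mol in electronic energy above the reactant at its lowest located minimum at M06-2X/6-311+G(d,p)//B3LYP-D3(BJ)/def2-SVP in the gas phase. Then there is a barrier of 38.7 kcal/mol in electronic energy above the reactant at its lowest located minimum at PBE0-D3(BJ)/def2-TZVP//B3LYP-D3(BJ)/def2-SVP in the gas phase. The remaining level shows a barrier of 39.8 kcal/mol in electronic energy above the reactant at its lowest located minimum at ωB97X-D/6-311+G(d,p)//B3LYP-D3(BJ)/def2-SVP in the gas phase.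

Now the far end of the step, the carbene and dinitrogen set against the reactant. The level of the optimisation gives a reaction energy of 14.0 kcal/mol in electronic energy between the separate, relaxed molecules of the two sides at B3LYP-D3(BJ)/def2-SVP in the gas phase, and the next single point gives a reaction energy of 10.8 kcal/mol in electronic energy between the separate, relaxed molecules of the two sides at B3LYP/6-31G(d)//B3LYP-D3(BJ)/def2-SVP in the gas phase. The pair with the shared functional show a reaction energy of 16.8 kcal/mol in electronic energy between the separate, relaxed molecules of the two sides at M06-2X/6-31G(d)//B3LYP-D3(BJ)/def2-SVP in the gas phase and a reaction energy of 10.8 kcal/mol in electronic energy between the separate, relaxed molecules of the two sides at M06-2X/6-311+G(d,p)//B3LYP-D3(BJ)/def2-SVP in the gas phase. The other two come to a reaction energy of 15.9 kcal/mol in electronic energy between the separate, relaxed molecules of the two sides at PBE0-D3(BJ)/def2-TZVP//B3LYP-D3(BJ)/def2-SVP in the gas phase and a reaction energy of 10.3 kcal/mol in electronic energy between the separate, relaxed molecules of the two sides at ωB97X-D/6-311+G(d,p)//B3LYP-D3(BJ)/def2-SVP in the gas phase.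

Back to the barrier, with each single point set beside the level of the optimisation. Taking them in the same order, with B3LYP-D3(BJ)/def2-SVP as the reference, B3LYP/6-31G(d)//B3LYP-D3(BJ)/def2-SVP gives a barrier, counted from the reactant at its lowest located minimum, that is 2.1 kcal/mol lower, in electronic energy in the gas phase. For the pair with the shared functional, with B3LYP-D3(BJ)/def2-SVP as the reference, M06-2X/6-31G(d)//B3LYP-D3(BJ)/def2-SVP gives a barrier, counted from the reactant at its lowest located minimum, that is 4.7 kcal/mol higher, in electronic energy in the gas phase. Its partner reads the same way: with B3LYP-D3(BJ)/def2-SVP as the reference, M06-2X/6-311+G(d,p)//B3LYP-D3(BJ)/def2-SVP gives a barrier, counted from the reactant at its lowest located minimum, that is 3.6 kcal/mol higher, in electronic energy in the gas phase. Then, with B3LYP-D3(BJ)/def2-SVP as the reference, PBE0-D3(BJ)/def2-TZVP//B3LYP-D3(BJ)/def2-SVP gives a barrier, counted from the reactant at its lowest located minimum, that is 1.9 kcal/mol higher, in electronic energy in the gas phase. For the remaining level, with B3LYP-D3(BJ)/def2-SVP as the reference, ωB97X-D/6-311+G(d,p)//B3LYP-D3(BJ)/def2-SVP gives a barrier, counted from the reactant at its lowest located minimum, that is 3.0 kcal/mol higher, in electronic energy in the gas phase.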